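Bonds to make and break, labels first, read straight from the drawing: `Br[C:9]#[N+:5][O-:3].c1ccc([C:4](c2ccccc2)=[S:2])cc1>>Br[C:9]1=[N:5][O:3][C:4](c2ccccc2)(c2ccccc2)[S:2]1`.

As drawn, from left to right, this step is a 1,3-dipolar cycloaddition of a nitrile oxide to a thiocarbonyl group.

Left side, two molecules. One is bromonitrile oxide, `[O-:3][N+:5]#[C:9]Br`: a three-atom chain of C9, N5 and O3, with bromine on C9, a formal plus on N5 and a formal minus on O3. The other is thiobenzophenone, `[S:2]=[C:4](c1ccccc1)c1ccccc1`: C4 carries two phenyl rings and a double bond to the sulfur S2.

Right side, one molecule, `BrC1=NOC(c2ccccc2)(c2ccccc2)S1`, drawn with no formal charges. It holds a five-membered ring of two carbons, one nitrogen, one oxygen and one sulfur.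

Two bonds form. C9-S2 is a new bond between the carbon end of the chain and the sulfur. O3-C4 is the other new bond, between the oxygen end of the chain and the carbon of the thiocarbonyl group. Note the direction for later use: sulfur lands on the carbon that bears bromine, and oxygen lands on the carbon that bears the phenyl rings.

No bond is drawn as gone outright, and no atom leaves its partner. What is lost is multiple bonding. C9-N5 is triple on the left and double on the right. S2-C4 drops to a single bond.

Neighbour counts, atom by atom: S2 and O3 each start with one and end with two. C9 starts with two, bromine and N5, and ends with three, with S2 added. C4 starts with three and ends with four, two phenyl rings plus S2 and O3, all joined by single bonds.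

All energies are electronic energies in the gas phase; both levels are run on one set of geometries, from B3LYP-D3(BJ)/def2-SVP; a reaction energy is the difference between the separate, relaxed molecules of the two sides.

From B3LYP/def2-SVP to B3LYP-D3(BJ)/def2-SVP this step's reaction energy goes from -31.2 kcal/mol to -39.3 kcal/mol, a shift of -8.1 kcal/mol.

Among the 74 steps counted for this class, the shift has its median at -6.9 kcal/mol; -8.0 kcal/mol to -5.5 kcal/mol holds eight of ten; this step is among those counted and lies under that span.

With a further step of this class in hand, take 6.9 kcal/mol off the value at B3LYP/def2-SVP, and the result estimates that step's reaction energy at B3LYP-D3(BJ)/def2-SVP; 1.4 kcal/mol is the margin (how far that span reaches from its median); what the margin covers is the shift's spread among the counted steps, not the error of either level.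

Applied to this step, the rule turns -31.2 kcal/mol into -38.1 kcal/mol (less 6.9 kcal/mol); at B3LYP-D3(BJ)/def2-SVP the calculation gives -39.3 kcal/mol, a gap of 1.2 kcal/mol, inside the margin; the rule aside, 8.1 kcal/mol separates the value at B3LYP/def2-SVP from the value at B3LYP-D3(BJ)/def2-SVP; a step beyond the span's end nearer the median can still lie inside the margin, which is the span's longer side. On the same geometries the more reliable ωB97M-V/def2-TZVP gives this step a reaction energy of -49.0 kcal/mol.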